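We start from the reactant side as drawn: one molecule, a five-membered ring in which a carbonyl carbon sits between a ring nitrogen and a ring oxygen, with two methylene groups closing the ring.

`O=[C:5]1[O:7][CH2:8]C[NH:1]1>>[H][H].O=[C:5]=[N:1]C[CH:8]=[O:7]`

On the product side we draw dihydrogen and an open chain with an isocyanate group at one end and an aldehyde group at the other. H1-H8 forms, while C8-H8, C5-O7 and N1-H1 break. In the calculation, where the path ends, the product molecules lie side by side in one complex.

Reactant end of the path, transition state, product end: in that order, the named atoms' IAO charges, at B3LYP-D3(BJ)/def2-SVP, in e: H8 0.13, -0.05, 0.00; C8 -0.04, 0.16, 0.26; O7 -0.36, -0.34, -0.35; C5 0.57, 0.52, 0.51; N1 -0.37, -0.39, -0.33; H1 0.28, 0.14, 0.00.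

H8 is one of the two hydrogens on the methylene carbon next to the ring oxygen, and the largest shift toward negative charge among the named atoms on the way to the transition state is H8's: 0.18 e. C8 is that methylene carbon itself, the one we draw as the aldehyde carbon in the open chain, and the largest shift toward positive charge among the named atoms on the way to the transition state is C8's: 0.20 e.

The Wiberg bond orders (IAO basis, at B3LYP-D3(BJ)/def2-SVP) of the bonds that change, again at the reactant end of the path, the transition state and the product end: H1-H8 0.00, 0.49, 1.00; C8-H8 0.94, 0.37, 0.00; C5-O7 1.00, 0.58, 0.03; N1-H1 0.89, 0.33, 0.00; C8-O7 0.95, 1.38, 1.94; C5-N1 1.13, 1.34, 1.93.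

N1-H1 is the bond from the ring nitrogen to its hydrogen, and C5-O7 joins the carbonyl carbon to the ring oxygen. For these, the computed path shows that of the bonds that form or break, N1-H1, which breaks, has come furthest at the transition state, 64% of its change in bond order, and C5-O7, which breaks, least, 43%.

The synchronicity at the transition state is 0.90: it is counted only over the bonds that form or break (H1-H8, C8-H8, C5-O7 and N1-H1), not over those that only change their order, and 1 would mean that all of them have gone through the same share of their change in bond order.

Added up over the changing bonds that end at one atom, the Wiberg orders at the reactant end of the path, at the transition state and at the product end come to: H8 (H1-H8 and C8-H8): 0.94, 0.86, 1.00, at the transition state neither lowest nor highest by as much as 0.10; C8 (C8-H8 and C8-O7): 1.89, 1.75, 1.94, lowest at the transition state.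

At the transition state the reacting atoms form a ring of six atoms, and for the passage from the ring carbamate through it we get a 94.7 kcal/mol barrier in electronic energy above the minimum at the reactant end of the path at ωB97M-V/def2-TZVP//B3LYP-D3(BJ)/def2-SVP in the gas phase.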